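Notes to self on this step, structures first: `COC(C[C:9](C)=[O+:5][BH3-:8])OC>>COC(C[C@@H:9](C)[O:5][BH2:8])OC`. C9 carries a methyl group and a methylene group, and the next carbon along that chain carries two methoxy groups. O5 is joined to C9 by a double bond and to B8 by a single bond, with a formal plus on O5 and a formal minus on B8. B8 holds H8 and two other hydrogens. On the right, the former H8 sits on C9, which is now a drawn stereocentre, and O5 links C9 to B8. B8 keeps two hydrogens and has no formal charge. The methoxy groups are untouched.

The step drawn here, read from left to right, is a hydride shift from boron to carbon in the Lewis adduct of a borane and a carbonyl compound.

So H8-C9 forms and B8-H8 breaks in the same step. C9-O5 drops to a single bond.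

Open questions: how high is the saddle point, and counted from where? Does the number move when the energy method changes on the same geometries? What does a continuum solvent do to it?

Convention for these notes: energies are given in electronic energy at ωB97M-V/def2-TZVP//B3LYP-D3(BJ)/def2-SVP in the gas phase, unless something else is named, and a barrier is counted from the reactant at its lowest located minimum. For this saddle point the calculation finds a 15.1 kcal/mol barrier in electronic energy above the reactant at its lowest located minimum at ωB97M-V/def2-TZVP//B3LYP-D3(BJ)/def2-SVP in the gas phase.

Now the starting point. One molecule goes in, so no pair of partners enters the count. The minimum at the reactant end of the path is a starting point of its own. Counted from there, the same saddle point has a 14.4 kcal/mol barrier in electronic energy above the minimum at the reactant end of the path at ωB97M-V/def2-TZVP//B3LYP-D3(BJ)/def2-SVP in the gas phase.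

Next, the same geometries with other levels. Side by side, the barrier in electronic energy above the reactant at its lowest located minimum in the gas phase, always with the saddle point and the minima on both sides as optimised at B3LYP-D3(BJ)/def2-SVP, comes to 17.5 kcal/mol at B3LYP-D3(BJ)/def2-SVP, 17.1 kcal/mol at ωB97X-D/def2-SVP, 15.0 kcal/mol at ωB97X-D/def2-TZVP and 15.1 kcal/mol at ωB97M-V/def2-TZVP. Two shifts against the geometry's own level belong in these notes. Going from B3LYP-D3(BJ)/def2-SVP to ωB97X-D/def2-SVP//B3LYP-D3(BJ)/def2-SVP, in electronic energy in the gas phase, moves the barrier, counted from the reactant at its lowest located minimum, by 0.4 kcal/mol, which counts as about the same. Same reference again: going from B3LYP-D3(BJ)/def2-SVP to ωB97X-D/def2-TZVP//B3LYP-D3(BJ)/def2-SVP, in electronic energy in the gas phase, lowers the barrier, counted from the reactant at its lowest located minimum, by 2.5 kcal/mol.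

Last comes the continuum solvent, with one pair of shifts for each of two solvents. Going from the gas phase to a conductor-like polarizable continuum model of acetonitrile at B3LYP-D3(BJ)/def2-SVP, in electronic energy, raises the barrier, counted from the reactant at its lowest located minimum, by 2.1 kcal/mol, and going from the gas phase to the SMD (solvation model based on density) continuum model of acetonitrile at B3LYP-D3(BJ)/def2-SVP, in electronic energy, raises the barrier, counted from the reactant at its lowest located minimum, by 2.7 kcal/mol. The second solvent gets the same treatment. Going from the gas phase to a conductor-like polarizable continuum model of toluene at B3LYP-D3(BJ)/def2-SVP, in electronic energy, raises the barrier, counted from the reactant at its lowest located minimum, by 1.2 kcal/mol, and going from the gas phase to the SMD (solvation model based on density) continuum model of toluene at B3LYP-D3(BJ)/def2-SVP, in electronic energy, raises the barrier, counted from the reactant at its lowest located minimum, by 1.2 kcal/mol.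

Where does the step lead? The step ends with a reaction energy in electronic energy between the minima at the two ends of the path at B3LYP-D3(BJ)/def2-SVP in the gas phase that comes to -32.5 kcal/mol. The path shows a reaction energy in electronic energy between the minima at the two ends of the path at ωB97M-V/def2-TZVP//B3LYP-D3(BJ)/def2-SVP in the gas phase that comes to -32.5 kcal/mol.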